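In `C[C:8](=[O:1])[N:3](O)[C:9]#N` and `N#[C:9][N:3](O)[CH:8]=[O:1]` the nitrogen N3 carries a hydroxyl group and a cyano group, whose carbon is C9. N3 is also bonded to the carbonyl carbon C8, whose oxygen is O1. C8 bears a methyl group in the one molecule and a hydrogen in the other; nothing else differs.

Which bonds change? The cyano carbon moves from N3 to O1 to give `C/[C:8](=[N:3]\O)[O:1][C:9]#N` and `N#[C:9][O:1]/[CH:8]=[N:3]/O`: O1-C9 forms and N3-C9 breaks. C8-N3 rises to a double bond and C8-O1 drops to a single bond. The reacting atoms O1, C8, N3 and C9 form a ring of four atoms at the transition state. The varied group stands on C8, a ring atom that forms and breaks no bond and changes the order of two.

What should a methyl group on that atom do? The forecaster reasoned that its effect would be electronic. It pictured C8 as more positive at the transition state. It argued that a methyl group should donate electron density to such a centre. It expected this to stabilize the transition state more than the reactant, where the nitrogen lone pair would already serve C8. The forecaster concluded that the methyl member would have the lower barrier, and it guessed a size for the gap.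

Barriers are counted from the minimum at the reactant end of the path; unless something else is named they are given in electronic energy, in the gas phase, at ωB97M-V/def2-TZVP//B3LYP-D3(BJ)/def2-SVP. The blind forecast that the methyl member would have the lower barrier holds: the barrier in electronic energy above the minimum at the reactant end of the path at ωB97M-V/def2-TZVP//B3LYP-D3(BJ)/def2-SVP in the gas phase for the methyl member, 51.0 kcal/mol, is lower than that for the hydrogen member, 54.7 kcal/mol. On the size of the gap, the blind forecast of 1.5 kcal/mol for the gap by which the methyl member would lie below the other, both barriers taken in electronic energy above the minimum at the reactant end of the path at ωB97M-V/def2-TZVP//B3LYP-D3(BJ)/def2-SVP in the gas phase, came out 2.2 kcal/mol too small. Between the two members, the barrier in electronic energy above the minimum at the reactant end of the path at ωB97M-V/def2-TZVP//B3LYP-D3(BJ)/def2-SVP in the gas phase of the methyl member lies 3.7 kcal/mol below that of the hydrogen member.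

What do the two transition states look like? Here by bond order is meant the Wiberg bond order in the IAO basis, by charge the IAO charge, at B3LYP-D3(BJ)/def2-SVP. As to position on the path, the transition state is central in both members.

O1 is bonded to C8, the carrier of the varied group. For the bond that forms there, the share of its change in bond order that C9-O1 has made at the transition state of the hydrogen member, 60%, and the share of its change in bond order that O1-C9 has made at the transition state of the methyl member, 60%, are about the same. N3 is the other ring neighbour of C8. For the bond that breaks at that nitrogen, the share of its change in bond order that N3-C9 has made at the transition state of the hydrogen member, 46%, and that at the transition state of the methyl member, 47%, are about the same.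

How is charge spread over the ring? The atoms can be taken one by one, starting at the cyano carbon. In the calculation, the charge on C9 at the transition state of the hydrogen member, 0.23 e, and that at the transition state of the methyl member, 0.22 e, are about the same. At the oxygen, the charge on O1 at the transition state of the hydrogen member, -0.32 e, and that at the transition state of the methyl member, -0.33 e, are about the same. At the nitrogen, the charge on N3 at the transition state of the hydrogen member, 0.00 e, is more positive than that at the transition state of the methyl member, -0.03 e.

Where does the step end? The reaction energy in electronic energy between the minima at the two ends of the path at ωB97M-V/def2-TZVP//B3LYP-D3(BJ)/def2-SVP in the gas phase for the hydrogen member, 13.6 kcal/mol, and that for the methyl member, 12.8 kcal/mol, are about the same.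

One question remains: how far does the effect on the barrier hang on the method? The hydrogen member has a barrier for the hydrogen member of 56.5 kcal/mol in electronic energy above the minimum at the reactant end of the path at B3LYP-D3(BJ)/def2-SVP in the gas phase. The methyl member shows a barrier for the methyl member of 52.8 kcal/mol in electronic energy above the minimum at the reactant end of the path at B3LYP-D3(BJ)/def2-SVP in the gas phase.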